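`O=[CH:8][O:6][CH2:5][OH:2]`

Which bonds change in this step, what barrier does it have, and what is to be allowed for on a next step of its class? On the formyl carbon C8 sit a doubly bonded oxygen, one hydrogen and the ester oxygen O6; on the other side of O6 stands the methylene carbon C5, which carries two hydrogens and the hydroxyl oxygen O2. O6 is thus the link between the two carbons, and the molecule is hydroxymethyl formate, a formate ester with a hydroxyl group on the carbon next to the ester oxygen. The step as drawn is `O=[CH:8][O:6][CH2:5][OH:2]>>[O:6]=[CH2:5].O=[CH:8][OH:2]`. The steps of its class are taken from two public data sets and computed anew: those in which the same pattern of bonds between the same elements forms, breaks and changes in order. Neither carbon bears a carbon substituent: every group at the reacting atoms is a hydrogen or an oxygen. One molecule gives two, and no further species is drawn on either side. The doubly bonded oxygen on C8 and the hydrogens on C5 and C8 stay where they are drawn, and O2 keeps its hydrogen. O2 passes from C5 to C8, while O6 stays on C5. C8-O2 forms. C8-O6 breaks, and C5-O2 breaks. C5-O6 rises to a double bond. What is new on the product side is a carbonyl group on C5, in formaldehyde, with O6 as its oxygen, and a hydroxyl group on C8, in formic acid, with O2 as that hydroxyl. At the saddle point the reacting atoms C8, O6, C5 and O2 form a ring of four atoms. Gas phase, electronic energies, barriers from the minimum at the reactant end of the path; the geometries come from B3LYP-D3(BJ)/def2-SVP. The barrier of this step: 54.3 kcal/mol at B3LYP/def2-SVP; 53.7 kcal/mol at B3LYP-D3(BJ)/def2-SVP; the move, -0.6 kcal/mol. For that change the class's median is -0.7 kcal/mol over 112 steps computed alike; eight of ten lie between -1.5 kcal/mol and -0.1 kcal/mol; this step lies inside that span. The barrier at B3LYP/def2-SVP with the class's median added came within 0.8 kcal/mol of the barrier at B3LYP-D3(BJ)/def2-SVP in eight of ten or more of these steps: allow for as much on a next step of the class. On this step itself 54.3 kcal/mol with the median added gives 53.6 kcal/mol, 0.1 kcal/mol from the 53.7 kcal/mol at B3LYP-D3(BJ)/def2-SVP: within that allowance; without the median added the miss is 0.6 kcal/mol; this step is one of the 112 steps counted.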